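For the step `C=C/[CH:7]=[N+:9](/C)[O-:4].CN(C)[C:1]#[N:3]>>C=C[C@H:7]1[N:9](C)[O:4][C:1](N(C)C)=[N:3]1`, which bonds are new on the product side, which are lost, and what stands at the reacting atoms?

As drawn, from left to right, this step is a 1,3-dipolar cycloaddition of a nitrone to a nitrile.

On the nitrone, C7 carries one hydrogen and a vinyl group and is doubly bonded to N9, which carries a methyl group and O4. N9 bears the formal positive charge, and O4, with N9 as its one partner, bears the formal negative charge. On the nitrile, C1 carries a dimethylamino group through that group's nitrogen, and N3 is the terminal atom of the triple bond to C1, with no substituent. The product is one neutral molecule with a ring of five atoms. Two bonds form: C7-N3 is a new bond between the nitrone carbon and the terminal nitrogen of the nitrile, and O4-C1 is a new bond between the nitrone oxygen and the nitrile carbon. No pair of atoms loses its bond outright. C7-N9 drops to a single bond, and N3-C1, triple on the left, is double on the right. The formal charges on N9 and O4 are gone. C7 carries hydrogen, the vinyl group, N9 and N3 on the product side, and the drawing fixes its configuration.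

Electronic energies in the gas phase are used throughout; each reaction energy is taken between the separate, relaxed molecules of the two sides; both levels are run on one set of geometries, from B3LYP-D3(BJ)/def2-SVP.

From B3LYP-D3(BJ)/def2-SVP to B3LYP-D3(BJ)/def2-TZVP this step's reaction energy goes from -28.6 kcal/mol to -20.6 kcal/mol; that is a shift of +8.0 kcal/mol.

In this class, with 67 steps counted, the median shift is +7.3 kcal/mol and eight of ten fall between +6.0 kcal/mol and +8.2 kcal/mol; this step is among those counted and lies inside that span.

As to a further step of the class, the reaction energy at B3LYP-D3(BJ)/def2-TZVP is estimated as the one at B3LYP-D3(BJ)/def2-SVP plus 7.3 kcal/mol, give or take 1.3 kcal/mol, that span's farthest reach from its median; it is the shift's spread that the margin measures: how near either level comes to the true value is another matter.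

Worked on this step, -28.6 kcal/mol plus 7.3 kcal/mol makes -21.3 kcal/mol, where B3LYP-D3(BJ)/def2-TZVP gives -20.6 kcal/mol; the difference, 0.7 kcal/mol, is inside the margin. For steps much like this one the more reliable ωB97M-V/def2-TZVP puts the reaction energy about 11 kcal/mol lower than B3LYP-D3(BJ)/def2-TZVP does, which would make it about -32 kcal/mol for this step.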